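`CC(=O)O[C@:4]1(C)[CH2:6][CH:3]=[N:1]1>>CC(=O)O/[C:4](C)=[N:1]/[CH:3]=[CH2:6]`

`CC(=O)c1ccc([C@:4]2(C)[CH2:6][CH:3]=[N:1]2)cc1>>CC(=O)c1ccc(/[C:4](C)=[N:1]/[CH:3]=[CH2:6])cc1`

One class holds both reactions shown: taken from left to right as drawn, either one is a four-electron ring opening of a 1-azetine.

The acetoxy member and the 4-acetylphenyl member share one framework: on the left-hand side of each stands a four-membered ring of one nitrogen and three carbon atoms, and on the right-hand side of each stands an open chain of the same four atoms. In the ring, N1 is double-bonded to C3, C3 is singly bonded to the methylene carbon C6, and C4 is singly bonded to both C6 and N1. In the chain, the atoms run C6, C3, N1, C4, with C6 as a terminal methylene. The C6-C4 bond breaks, and no new sigma bond appears between any two of these atoms. C6-C3 rises to a double bond, N1-C4 rises to a double bond, and C3-N1 drops to a single bond.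

The one group that is changed stands on C4, an atom whose bonds change, and it stands there on both sides. In the acetoxy member, C4 carries an acetoxy group, attached through oxygen. In the 4-acetylphenyl member, C4 carries a 4-acetylphenyl group, attached through a ring carbon of the benzene ring.

Reaction energies are ranked with their signs, the more negative being the lower, and not ranked at 1.0 kcal/mol or less apart; the reaction energies compared come from the single level B3LYP-D3(BJ)/def2-SVP, for the gas phase; neither kind of energy has structures of its own: structures and harmonic frequencies are those of B3LYP-D3(BJ)/def2-SVP; either member's reaction energy is a difference between the reactant and the product, each at its lowest located minimum: right-hand side less left-hand side; each free energy is that of ideal gases at 1 atm and 298.15 K.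

In electronic energy the reaction energy of the acetoxy member is -10.4 kcal/mol and that of the 4-acetylphenyl member -12.1 kcal/mol; the difference comes to 1.7 kcal/mol, and the lower value belongs to the 4-acetylphenyl member.

The acetoxy member has a reaction energy of -13.3 kcal/mol in free energy, the 4-acetylphenyl member one of -13.8 kcal/mol; neither is named as the lower, since 0.5 kcal/mol is too close to call.

Subtracting the acetoxy member's reaction energy from the 4-acetylphenyl member's gives the energy of a formal exchange: the 4-acetylphenyl member's reaction forwards, the acetoxy member's backwards.

On going from electronic energy to free energy the reaction energy of the acetoxy member shifts by -2.9 kcal/mol, the one of the 4-acetylphenyl member by -1.7 kcal/mol; that takes the difference from -1.7 kcal/mol to -0.5 kcal/mol: a change of 1.2 kcal/mol.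

From 264 reactions of this class 313 pairs were formed and counted: the median shift of a reaction energy is 1.5 kcal/mol in size, the median change of a difference 0.4 kcal/mol; eight in ten differences change by 1.0 kcal/mol or less; for the 232 pairs that can be ranked in electronic energy, the ranking in free energy is the same in 198, reversed in none and too close to call in 34; this pair is one of the pairs counted for the class.

If a further pair from the class is to be judged, estimate the difference in free energy by the one in electronic energy; eight times out of ten the two lie within 1.0 kcal/mol; of the 232 ranked pairs the ranking survives in 198; for a single reaction energy the median shift is 1.5 kcal/mol: at least twice a difference's 0.4 kcal/mol; agreement between the two settings is counted; the accuracy of the harmonic treatment is a separate matter.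

For this pair the rule is off by 1.2 kcal/mol, a miss outside the 1.0 kcal/mol that covers eight pairs in ten; the ranking that can be given in electronic energy, with the 4-acetylphenyl member lower, is too close to call in free energy.

How often such an estimate holds was counted on some computed cases of the class; for further cases it may hold less often.

On the same geometries the more reliable ωB97M-V/def2-TZVP gives electronic reaction energies of -4.7 kcal/mol for the acetoxy member and -4.9 kcal/mol for the 4-acetylphenyl member. By those values the two reaction energies are too close to rank.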